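Notes to self on one step. The forecaster had the structures, the bonds that change, the level, the medium and the question asked, and it had no number from the calculation. The step as drawn: `C[S:7]C.COC(=O)[CH2:8][Cl:6]>>COC(=O)[CH2:8][S+:7](C)C.[Cl-:6]`. As drawn, from left to right, this step is a bimolecular alkylation of a sulfide by an alkyl halide to a sulfonium salt. Partner A is `C[S:7]C`, which bears S7, and partner B is `COC(=O)[CH2:8][Cl:6]`, which bears Cl6 and C8.

Reading the drawing: S7 is bonded to two methyl groups, and C8 is a methylene carbon bonded to Cl6 and to the carbonyl carbon of the ester group. Two bonds change: S7-C8 forms and C8-Cl6 breaks. Both partners are drawn neutral on the left. On the right, S7 carries a formal plus charge and Cl6 is a chloride anion.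

The forecaster pictured S7 coming in at C8 from the side opposite Cl6. It reasoned that charge would be created along the path, and that the polar medium would stabilise that separation and restrain the barrier. The forecaster argued that the ester group on C8 should make this chloride react faster than a simple primary alkyl chloride. It reasoned that the carbonyl system would overlap with the orbital developing at the trigonal carbon of the transition state. The forecaster judged partner A to be a soft nucleophile of middling strength. It reasoned that a large, polarizable sulfur would leave the forming S7-C8 bond long at the transition state, compared with a forming carbon-nitrogen or carbon-oxygen bond. The breaking C8-Cl6 bond should stretch from its starting length by that point. The forecaster reasoned that a sulfonium product and a good leaving group would put the transition state near the middle of the path, with both partial bonds stretched to a comparable degree. The forecaster concluded with one figure for the barrier from the encounter complex, one length for each changing bond and a central transition state.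

Now to the calculation. The path runs in one stage.

How long are the two changing bonds at the saddle point? The optimised product has S7-C8 at 1.83 Å at the product end of the path, and the saddle point has S7-C8 at 2.45 Å at the transition state. The forecast of 2.45 Å for S7-C8 is exactly the calculated value and counts as a hit. The other bond starts from C8-Cl6 at 1.83 Å at the reactant end of the path and stands at C8-Cl6 at 2.34 Å at the transition state. The forecast of 2.28 Å for C8-Cl6 is 0.06 Å shorter than the calculated value and counts as a hit. Around C8, the calculation has an angle S7-C8-Cl6 of 174° at the transition state.

Lengths alone leave the bonding open, so bond orders come next. The charges are IAO charges and the bond orders are of Wiberg's kind, in the IAO basis, at B3LYP-D3(BJ)/ma-def2-SVP (with p functions on hydrogen). The saddle point carries a bond order of 0.39 for S7-C8 at the transition state and a bond order of 0.44 for C8-Cl6. S7-C8 has covered 41% of the way to its product bond order, and C8-Cl6 has covered 55% of the way to its product bond order. On average the two forming and breaking bonds stand at 48% of their change in bond order, with a synchronicity of 0.85 at the transition state. On the look of the transition state, the blind forecast that the transition state would be central holds: this is a central transition state.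

Where does the charge go on the way to the saddle point? Take the three reacting atoms one at a time. S7 goes from a charge of 0.06 e on S7 at the reactant end of the path to a charge of 0.33 e on S7 at the transition state. C8 goes from a charge of -0.25 e on C8 at the reactant end of the path to a charge of -0.19 e on C8 at the transition state. Cl6 goes from a charge of -0.13 e on Cl6 at the reactant end of the path to a charge of -0.59 e on Cl6 at the transition state. Per molecule, partner A has given up 0.40 e of charge at the transition state, and partner B has taken up 0.40 e of charge at the transition state.

Which frontier orbitals face each other? Partner A brings the HOMO of partner A at -6.3 eV at B3LYP-D3(BJ)/ma-def2-SVP (with p functions on hydrogen). Partner B brings the LUMO of partner B at -0.5 eV at B3LYP-D3(BJ)/ma-def2-SVP (with p functions on hydrogen). The gap from the HOMO of partner B to the LUMO of partner A at B3LYP-D3(BJ)/ma-def2-SVP (with p functions on hydrogen), 8.5 eV, is larger than the gap from the HOMO of partner A to the LUMO of partner B at B3LYP-D3(BJ)/ma-def2-SVP (with p functions on hydrogen), 5.7 eV.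

That leaves the cost of the step. For the energies, barriers are counted from the complex of the two partners; unless something else is named they are given in electronic energy, in a conductor-like polarizable continuum model of acetonitrile, at ωB97M-V/def2-TZVP//B3LYP-D3(BJ)/ma-def2-SVP (with p functions on hydrogen); the geometries were optimised in that medium too. Start with what each partner pays to reach its shape at the saddle point. The electronic distortion energy of partner B at B3LYP-D3(BJ)/ma-def2-SVP (with p functions on hydrogen) in a conductor-like polarizable continuum model of acetonitrile, 26.4 kcal/mol, is larger than that of partner A, 0.4 kcal/mol. The 0.4 kcal/mol of electronic energy to distort partner A, the 26.4 kcal/mol of electronic energy to distort partner B and the electronic interaction energy of -17.3 kcal/mol between them add up to the barrier of 9.5 kcal/mol in electronic energy above the separated molecules at B3LYP-D3(BJ)/ma-def2-SVP (with p functions on hydrogen) in a conductor-like polarizable continuum model of acetonitrile. Between the two ends of the path, the calculation has a -2.7 kcal/mol reaction energy in electronic energy between the minima at the two ends of the path at ωB97M-V/def2-TZVP//B3LYP-D3(BJ)/ma-def2-SVP (with p functions on hydrogen) in a conductor-like polarizable continuum model of acetonitrile. For the height of the saddle point, the computed figure is a 21.6 kcal/mol barrier in electronic energy above the complex of the two partners at ωB97M-V/def2-TZVP//B3LYP-D3(BJ)/ma-def2-SVP (with p functions on hydrogen) in a conductor-like polarizable continuum model of acetonitrile. The blind forecast of 21.0 kcal/mol for the barrier in electronic energy above the complex of the two partners at ωB97M-V/def2-TZVP//B3LYP-D3(BJ)/ma-def2-SVP (with p functions on hydrogen) in a conductor-like polarizable continuum model of acetonitrile lies 0.6 kcal/mol under the calculated value and counts as a hit.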